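Begin at the reactant end of the path, before any bond has started to change. On the board you have the whole step, with its reacting atoms numbered: `CCC[C:9]#[N+:6][S-:2].C[C:7]#[C:1]C=O>>CCC[c:9]1[n:6][s:2][c:7](C)[c:1]1C=O`. As drawn, from left to right, this step is a 1,3-dipolar cycloaddition of a nitrile sulfide to an alkyne.

What are you looking at on the left? The nitrile sulfide is `CCC[C:9]#[N+:6][S-:2]`, a chain of three atoms, C9, N6 and S2, with a triple bond between C9 and N6 and a single bond between N6 and S2. Formal charges are drawn on it: plus on N6, minus on S2. C9 carries a straight propyl group, and S2 has N6 as its one neighbour. The alkyne is `C[C:7]#[C:1]C=O`. Its triple bond joins C7 and C1. C7 carries a methyl group and C1 carries an aldehyde group, so the carbonyl carbon stands directly next to C1. Neither alkyne carbon has a hydrogen on it: both ends of the triple bond are substituted.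

Which atoms have to meet? Look at the two ends of each partner. The chain offers C9 and S2, the alkyne offers C1 and C7, and the drawing pairs them in one way: C9 goes to the carbon with the aldehyde group, S2 to the carbon with the methyl group. So C9-C1 forms and S2-C7 forms. Those are the two new bonds of the step, and N6 takes part in neither of them. What breaks? Nothing, as drawn: every pair of atoms joined on the left is still joined on the right. C9-N6 and C1-C7 stay, drawn as triple bonds on the left and as ring bonds on the right, and both carry a reduced bond order at the product end.

Now the right side. The product is `CCC[c:9]1[n:6][s:2][c:7](C)[c:1]1C=O`. It has a five-membered ring. Walk round it: C9, N6, S2, C7, C1, and back to C9. The formal charges are gone. The propyl group stands on C9, next to the ring nitrogen. The aldehyde group stands on C1, between the ring carbons C9 and C7. The methyl group stands on C7, next to the ring sulfur. N6 and S2 carry no group, and they remain bonded to each other in the ring. The aldehyde group and the propyl group sit on neighbouring ring atoms, C1 and C9, joined by the new bond C9-C1.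

At B3LYP-D3(BJ)/def2-SVP in the gas phase: electronic energies, counted from the complex of the two partners; a bond's progress is the share made of its change in Wiberg bond order between the path's two ends. 14.4 kcal/mol up to the saddle point, -70.0 kcal/mol from end to end of the path. At the saddle point C9-C1 measures 2.40 Å (bond order 0.19) and S2-C7 measures 2.56 Å (bond order 0.30). The 205 steps of its class, computed alike, have a median of 18% for how far the two forming bonds have come at the saddle point, and eight of ten lie between 16% and 20%; here it is 20% on the mean: this step lies at the upper edge of that span, within a point of its end. Halved at the median of their reaction energies, -75.4 kcal/mol, these steps show a median of 17% at the saddle points of the more downhill half and of 19% in the other half: in this class the bonds have come less far at the saddle points of the more downhill steps; this step is of the less downhill half. Beside two other classes computed alike, from the most downhill on, each with its median reaction energy and the median of how far the bonds have come at its saddle points: this step's own class, 205 steps: -75.4 kcal/mol, 18%; 43 steps of the kind a retro-Diels-Alder loss of an alkene from a bicyclooctadiene to an arene: -10.3 kcal/mol, 50%; 408 steps of the kind a cheletropic loss of sulfur dioxide from a 3-sulfolene to a diene: +1.1 kcal/mol, 54%. A next step of this step's class has 2 points to allow for around the class's median: eight of ten or more of its steps keep within that; less far the more downhill that next step is. At the more reliable ωB97M-V/def2-TZVP the median reaction energy for this step's class would be about -83 kcal/mol in place of -75.4 kcal/mol. At ωB97M-V/def2-TZVP the median reaction energy for the cheletropic loss of sulfur dioxide from a 3-sulfolene to a diene would be about +14 kcal/mol in place of +1.1 kcal/mol.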